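`O=[N+]([O-])c1cccc([C@H:9]2[CH:6]=[CH:5][CH2:3][S@@:4](=O)[O:8]2)c1>>O=[N+]([O-])c1cccc(/[CH:9]=[CH:6]/[CH:5]=[CH2:3])c1.O=[S:4]=[O:8]`

`O=[S@:4]1[CH2:3][CH:5]=[CH:6][C@@H:9](c2ccoc2)[O:8]1>>O=[S:4]=[O:8].c1cc(/[CH:9]=[CH:6]/[CH:5]=[CH2:3])co1`

The two reactions drawn here belong to one class: read from left to right, each is a retro-hetero-Diels-Alder loss of sulfur dioxide from a sultine to a diene.

Single change between the two structures: the group on C9. The 3-nitrophenyl member has a benzene ring there, with a nitro group meta to the point of attachment; the 3-furyl member has a furan ring, attached through a carbon that is not bonded to the furan oxygen. Everything else in the two drawings is shared.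

Each reactant is a sultine, a ring of six atoms: S4, C3, C5, C6, C9, O8, closing back on S4. S4 carries a second oxygen outside the ring, C5 and C6 share the ring's double bond, C3 is a methylene, and C9 holds one hydrogen beside its group.

Two bonds break in both members: C3-S4 and C9-O8. No new bond joins atoms that were apart. The other changes are changes of bond type within the chain and at sulfur: C5-C6 drops to a single bond, C3-C5 rises to a double bond, C6-C9 rises to a double bond, and O8-S4 rises to a double bond.

The varied group therefore sits directly on an atom that loses a bond, and none of its own atoms is labelled as reacting.

Each reaction gives two molecules: sulfur dioxide, made of S4, O8 and the second oxygen, and an open diene with the chain C9, C6, C5, C3, its C6-C9 double bond drawn trans, a methylene end at C3, and the varied group on C9.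

A barrier means, for both members, the height above the reactant at its lowest located minimum; the numbers compared are barriers at B3LYP-D3(BJ)/def2-SVP in the gas phase; no lower barrier is named where the two lie within 1.0 kcal/mol; no structure is optimised anew for the other kind of energy: geometries and harmonic frequencies are those of B3LYP-D3(BJ)/def2-SVP; a free energy here means 298.15 K and an ideal gas at 1 atm for every molecule. In electronic energy one finds a barrier of 17.2 kcal/mol for the 3-nitrophenyl member and of 16.0 kcal/mol for the 3-furyl member; the 3-furyl member's is the lower by 1.2 kcal/mol. In free energy the calculation gives 15.3 kcal/mol for the 3-nitrophenyl member and 14.0 kcal/mol for the 3-furyl member; the gap is 1.3 kcal/mol, and the lower barrier is the 3-furyl member's. The change from electronic energy to free energy moves the 3-nitrophenyl member's barrier by -1.9 kcal/mol and the 3-furyl member's by -2.0 kcal/mol; the 3-furyl member's barrier less the 3-nitrophenyl member's makes a gap of -1.2 kcal/mol before the change and of -1.3 kcal/mol after, a move of 0.1 kcal/mol. Among 240 counted pairs that 221 reactions of the class form, 2.0 kcal/mol is the median size of a barrier's move and 0.3 kcal/mol that of a gap's; eight of ten gaps move by 0.6 kcal/mol or less; 117 of the pairs have a gap that is called in electronic energy: in free energy the order is kept in 109 of these, turned round in none and too close to call in 8; this pair is among those counted. Where a further pair of the class comes in, the gap in free energy is usually found within 0.6 kcal/mol of the gap in electronic energy; a single barrier is another matter: its median move, 2.0 kcal/mol, is at least twice the gap's, 0.3 kcal/mol; how true the harmonic treatment is lies outside these numbers. With 0.1 kcal/mol, the move of this pair's gap lies within the 0.6 kcal/mol that eight of ten keep; the 3-furyl member has the lower barrier in electronic energy and in free energy alike: the order holds.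

How often such an estimate holds was counted on some computed cases of the class; for further cases it may hold less often.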